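Let us start with what the board shows before anyone computes anything. Here is the acetyl reaction as drawn: `CC(=O)/[CH:5]=[N+:1](\C)[CH2-:4].C[CH:8]=[CH2:6]>>CC(=O)[C@@H:5]1[N:1](C)[CH2:4][C@H:8](C)[CH2:6]1`. The dipole has N1 in the middle, with a methyl group on it, and its two ends are C4 and C5. C4 is a plain methylene end. C5 carries one hydrogen and the acetyl group, and C5 is an atom that gains a bond. The alkene, `[CH2:6]=[CH:8]C`, has its methyl group on C8, while C6 is its methylene end. C5-C6 and C4-C8 form, C6-C8 and N1-C5 drop to single bonds, and a ring closes. Next to this we write the second member, `C[N+:1](=[CH2:5])[CH2-:4].C[CH:8]=[CH2:6]>>C[N:1]1[CH2:5][CH2:6][C@H:8](C)[CH2:4]1`. The one change sits on C5: the acetyl group gives way to hydrogen, and the rest of the drawing stays as it was. So the varied group stands directly on a reacting atom.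

What might the acetyl group do to the barrier? The forecaster reasoned that the carbonyl group would conjugate with C5 and pull charge out of the dipole. That should lower the energy of the starting dipole and of its filled orbital, so the main interaction with the alkene should weaken. The forecaster argued that part of that conjugation would have to be given up at the transition state. The empty orbital of the dipole should drop as well, but the forecaster judged the gain from that to be small. The forecaster concluded that the acetyl member should react more slowly than the hydrogen member. It guessed a definite gap between the two barriers.

Unless something else is named, an energy here is an electronic energy at ωB97M-V/def2-TZVP on geometries from B3LYP-D3(BJ)/def2-SVP in the gas phase and a barrier is counted from the separated molecules. The blind forecast that the hydrogen member would have the lower barrier holds: the barrier in electronic energy above the separated molecules at ωB97M-V/def2-TZVP//B3LYP-D3(BJ)/def2-SVP in the gas phase for the acetyl member, 5.8 kcal/mol, is higher than that for the hydrogen member, 1.0 kcal/mol. Now the size of the gap. The blind forecast of 3.0 kcal/mol for the gap by which the hydrogen member would lie below the other, both barriers taken in electronic energy above the separated molecules at ωB97M-V/def2-TZVP//B3LYP-D3(BJ)/def2-SVP in the gas phase, came out 1.8 kcal/mol too small, which counts as a hit. In the calculation, the barrier in electronic energy above the separated molecules at ωB97M-V/def2-TZVP//B3LYP-D3(BJ)/def2-SVP in the gas phase of the acetyl member lies 4.8 kcal/mol above that of the hydrogen member.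

We leave the energies there and go to the two transition states, one bond at a time. The acetyl group stands on C5. The bond to ask about next is C5-C6. C5-C6 at the transition state of the hydrogen member, 2.50 Å, is longer than that bond at the transition state of the acetyl member, 2.46 Å. Then we look at the other end of the dipole, where C4 carries no group of its own. There we take C4-C8. C4-C8 at the transition state of the hydrogen member, 2.47 Å, is longer than that bond at the transition state of the acetyl member, 2.25 Å. Now we read each member across its own two bonds. C4-C8 at the transition state of the acetyl member, 2.25 Å, is shorter than C5-C6, 2.46 Å, and C5-C6 at the transition state of the hydrogen member, 2.50 Å, and C4-C8, 2.47 Å, are about the same.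

Next we leave the lengths. By bond order is meant the Wiberg bond order in the IAO basis, at B3LYP-D3(BJ)/def2-SVP. At the transition state of the hydrogen member, C4-C8 and C5-C6 are about equally far along. Taking the two forming bonds as a pair, the mean share of their change in bond order that the two forming bonds have made at the transition state of the acetyl member, 30%, is larger than that at the transition state of the hydrogen member, 23%. Their evenness is the next thing to write down. The synchronicity at the transition state of the hydrogen member, 0.99, is larger than that at the transition state of the acetyl member, 0.85. On the position along the path, the transition state is early in both members.

Then we go to the far end of the path, where each product ring is closed. The reaction energy in electronic energy between the separate, relaxed molecules of the two sides at ωB97M-V/def2-TZVP//B3LYP-D3(BJ)/def2-SVP in the gas phase for the acetyl member, -60.8 kcal/mol, is higher than that for the hydrogen member, -73.4 kcal/mol.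

One distance remains to come back to. Does the C4-C8 distance at the transition state go along with the barrier in this pair?

In this pair the lower barrier in electronic energy above the separated molecules at ωB97M-V/def2-TZVP//B3LYP-D3(BJ)/def2-SVP in the gas phase goes with the longer C4-C8 distance at the transition state.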